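Which groups sit on the reacting atoms can be read from the drawing: `C[CH2:4][OH:1].C[C:5](C)=[N:7]c1ccncc1>>C[CH:4]=[O:1].C[CH:5](C)[NH:7]c1ccncc1`. In the alcohol, C4 bears a methyl group, H4 and the oxygen O1, and O1 bears H1. In the imine, C5 bears two methyl groups and a double bond to N7, and N7 bears a pyridine ring. The step drawn here, read from left to right, is an uncatalysed transfer of two hydrogens from an alcohol to an imine. Two bonds break, H4-C4 and O1-H1, and two form, H4-C5 and H1-N7. C4-O1 rises to a double bond and C5-N7 drops to a single bond.

The forecaster reasoned that no metal, acid or base would assist the step. It thought that the two methyl groups on C5 would slow hydride acceptance. The pyridine ring on N7 should help the imine accept hydride and should weaken N7 as a proton acceptor. The forecaster reasoned that making the carbonyl group would cost energy. It expected saturation of the carbon-nitrogen double bond to release a comparable amount. It expected the ring on nitrogen to tip the balance toward the products.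

The setting, unless another is named: electronic energy, ωB97M-V/def2-TZVP//B3LYP-D3(BJ)/def2-SVP, the gas phase, with a barrier measured from the separated molecules. The step carries a 29.8 kcal/mol barrier at ωB97M-V/def2-TZVP//B3LYP-D3(BJ)/def2-SVP in the gas phase, in electronic energy, above the separated molecules. The blind forecast of 42.0 kcal/mol for the barrier in electronic energy above the separated molecules at ωB97M-V/def2-TZVP//B3LYP-D3(BJ)/def2-SVP in the gas phase lies 12.2 kcal/mol over the calculated value.

Zero-point energy is the first correction to that bare figure, and with it the step has a 28.5 kcal/mol barrier at ωB97M-V/def2-TZVP//B3LYP-D3(BJ)/def2-SVP in the gas phase, in electronic energy with zero-point energy, above the separated molecules. The enthalpy of activation is the difference in enthalpy between the transition state and the reactants, which is the electronic energy difference plus the zero-point and thermal terms. For this quantity the calculation finds a 27.4 kcal/mol barrier at ωB97M-V/def2-TZVP//B3LYP-D3(BJ)/def2-SVP in the gas phase, in enthalpy, above the separated molecules. Free energy is the next kind, and here the step shows a 43.4 kcal/mol barrier at ωB97M-V/def2-TZVP//B3LYP-D3(BJ)/def2-SVP in the gas phase, in free energy (harmonic, 1 atm), above the separated molecules. Treatment of the low modes brings a 42.7 kcal/mol barrier at ωB97M-V/def2-TZVP//B3LYP-D3(BJ)/def2-SVP in the gas phase, in free energy (low modes after Grimme, 1 atm), above the separated molecules. The change of standard state then yields a 41.5 kcal/mol barrier at ωB97M-V/def2-TZVP//B3LYP-D3(BJ)/def2-SVP in the gas phase, in free energy (harmonic, 1 M), above the separated molecules. With both treatments the step has a 40.8 kcal/mol barrier at ωB97M-V/def2-TZVP//B3LYP-D3(BJ)/def2-SVP in the gas phase, in free energy (low modes after Grimme, 1 M), above the separated molecules.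

The count can also start elsewhere, at the complex that the two molecules form on the way to the saddle point. From that zero the step carries a 36.7 kcal/mol barrier at ωB97M-V/def2-TZVP//B3LYP-D3(BJ)/def2-SVP in the gas phase, in electronic energy, above the complex of the two partners. The same zero also gives a 35.4 kcal/mol barrier at ωB97M-V/def2-TZVP//B3LYP-D3(BJ)/def2-SVP in the gas phase, in free energy (low modes after Grimme, 1 atm), above the complex of the two partners.

The path closes with a -7.3 kcal/mol reaction energy at ωB97M-V/def2-TZVP//B3LYP-D3(BJ)/def2-SVP in the gas phase, in electronic energy, between the minima at the two ends of the path. The separated molecules give a -7.2 kcal/mol reaction energy at ωB97M-V/def2-TZVP//B3LYP-D3(BJ)/def2-SVP in the gas phase, in electronic energy, between the separate, relaxed molecules of the two sides. The geometry calculation gives a -8.1 kcal/mol reaction energy at B3LYP-D3(BJ)/def2-SVP in the gas phase, in electronic energy, between the minima at the two ends of the path. The blind forecast of -2.0 kcal/mol for the reaction energy in electronic energy between the separate, relaxed molecules of the two sides at ωB97M-V/def2-TZVP//B3LYP-D3(BJ)/def2-SVP in the gas phase lies 5.2 kcal/mol over the calculated value.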